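In `N#CC[C:2]#[N+:6][S-:8].C[C:5](C)=[CH:7]c1ncco1>>C[C:5]1(C)[C:2](CC#N)=[N:6][S:8][C@@H:7]1c1ncco1`, a cyanomethyl group sits on C2, two methyl groups sit on C5, and C7 carries one hydrogen and an oxazole ring.

As drawn, from left to right, this step is a 1,3-dipolar cycloaddition of a nitrile sulfide to an alkene.

What does each molecule bring? The nitrile sulfide has the atom sequence C2, N6, S8, with a triple bond between C2 and N6, a formal positive charge on N6 and a formal negative charge on S8. A methylene group links C2 to the cyano group. The alkene has its double bond between C5 and C7, and the oxazole ring is attached to C7 through the ring carbon that stands between the ring oxygen and the ring nitrogen.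

Which new bonds join the two molecules? Two bonds form. C2-C5 joins the carbon with the cyanomethyl group to the carbon with the two methyl groups, and S8-C7 joins the sulfur to the carbon with the oxazole ring.

What becomes of the multiple bonds? C5-C7 drops to a single bond. C2-N6, drawn triple in the nitrile sulfide, is drawn double in the product. Neither N6 nor S8 carries a formal charge in the product.

What does the product look like? It holds a five-membered ring made of C5, C2, N6, S8 and C7, in which sulfur is bonded to nitrogen. C7 is the one ring atom drawn with a defined configuration.

Every structure stays as optimised in the gas phase; a solvent model changes the energy alone; barriers are told in electronic energy, at B3LYP-D3(BJ)/def2-SVP; barriers are heights above the separated molecules. This step's barrier stands at 3.4 kcal/mol in the gas phase and at 7.8 kcal/mol in a conductor-like polarizable continuum model of acetonitrile; the shift with the change of medium is +4.4 kcal/mol. With 570 steps of this class counted, a median shift of +2.6 kcal/mol is found, and a span of +1.7 kcal/mol to +4.4 kcal/mol for eight of ten; this step is one of the counted; it lies at the upper edge of that span. As for a further step of this class, the estimate of the barrier in the conductor-like model of acetonitrile is the value in the gas phase plus 2.6 kcal/mol; that estimate has a margin of 1.8 kcal/mol, the farthest that the span runs from its median; the margin tells how well the one medium's barrier can stand in for the other's, nothing on the continuum model's accuracy; the margin of this class is larger than half of its median shift (1.8 kcal/mol against 2.6 kcal/mol): in eight of ten counted steps the barrier shifts the same way, by +1.7 kcal/mol at one end and +4.4 kcal/mol at the other. With this step's own numbers the rule reads 3.4 kcal/mol plus 2.6 kcal/mol, or 6.0 kcal/mol, beside 7.8 kcal/mol computed in the conductor-like model of acetonitrile; the two lie 1.8 kcal/mol apart, inside the margin; had nothing been added, 4.4 kcal/mol would lie between the two.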